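How far does the barrier of this step differ from one level of theory to the next, when the geometries stay as they are?

Two bonds have to be made in `CC/[CH:9]=[N+:6](/C)[O-:8].CCOC(=O)[C:4]#[CH:5]>>CCOC(=O)[C:4]1=[CH:5][O:8][N:6](C)[C@H:9]1CC`: C9-C4 and O8-C5. Take the left partner. C9 carries the ethyl group and one hydrogen, and it is double-bonded to N6, which carries a methyl group and a formal positive charge. O8 sits on N6 with a formal negative charge. In the right partner, C4 bears the ester group, C5 bears a hydrogen, and a triple bond joins the two. C9-N6 drops to a single bond. C4-C5 is drawn as a double bond in the product, which holds a five-membered ring of C4, C5, O8, N6 and C9. The step drawn here, read from left to right, is a 1,3-dipolar cycloaddition of a nitrone to an alkyne. At the saddle point the reacting atoms form a ring of five atoms.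

The level is B3LYP-D3(BJ)/def2-SVP in the gas phase, the energies are given in electronic energy and a barrier is counted from the separated molecules, unless something else is named. The saddle point and the minima on both sides were optimised at this level, and every other level below is a single point on those geometries. How high is the barrier here, and what does each single point give on the same structures?

The starting value is a 2.1 kcal/mol barrier in electronic energy above the separated molecules at B3LYP-D3(BJ)/def2-SVP in the gas phase. Beside it stands a reaction energy of -59.8 kcal/mol in electronic energy between the separate, relaxed molecules of the two sides at B3LYP-D3(BJ)/def2-SVP in the gas phase.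

Take the same basis set with another level name. This single point gives a 9.8 kcal/mol barrier in electronic energy above the separated molecules at B3LYP/def2-SVP//B3LYP-D3(BJ)/def2-SVP in the gas phase. Its companion is a reaction energy of -52.3 kcal/mol in electronic energy between the separate, relaxed molecules of the two sides at B3LYP/def2-SVP//B3LYP-D3(BJ)/def2-SVP in the gas phase. With B3LYP-D3(BJ)/def2-SVP as the reference, B3LYP/def2-SVP//B3LYP-D3(BJ)/def2-SVP gives a barrier, counted from the separated molecules, that is 7.7 kcal/mol higher, in electronic energy in the gas phase.

Now let the basis set change. This single point gives a 1.2 kcal/mol barrier in electronic energy above the separated molecules at B3LYP-D3(BJ)/6-31G(d)//B3LYP-D3(BJ)/def2-SVP in the gas phase, and the same saddle point has a 10.5 kcal/mol barrier in electronic energy above the complex of the two partners at B3LYP-D3(BJ)/6-31G(d)//B3LYP-D3(BJ)/def2-SVP in the gas phase. One caution: in a basis of this size each partner borrows the other's basis functions once the two are close, which lowers the complex and the transition state by a few kcal/mol against the separated molecules (basis-set superposition). For the two sides of the reaction there is a reaction energy of -60.9 kcal/mol in electronic energy between the separate, relaxed molecules of the two sides at B3LYP-D3(BJ)/6-31G(d)//B3LYP-D3(BJ)/def2-SVP in the gas phase. With B3LYP-D3(BJ)/def2-SVP as the reference, B3LYP-D3(BJ)/6-31G(d)//B3LYP-D3(BJ)/def2-SVP moves the barrier, counted from the separated molecules, by no more than 0.9 kcal/mol, in electronic energy in the gas phase: the two values count as about the same.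

What happens with another functional on that basis set? The answer is a 3.3 kcal/mol barrier in electronic energy above the separated molecules at M06-2X/6-31G(d)//B3LYP-D3(BJ)/def2-SVP in the gas phase. For the two sides there is a reaction energy of -64.3 kcal/mol in electronic energy between the separate, relaxed molecules of the two sides at M06-2X/6-31G(d)//B3LYP-D3(BJ)/def2-SVP in the gas phase. With B3LYP-D3(BJ)/def2-SVP as the reference, M06-2X/6-31G(d)//B3LYP-D3(BJ)/def2-SVP gives a barrier, counted from the separated molecules, that is 1.2 kcal/mol higher, in electronic energy in the gas phase.

One single point remains, and both its functional and its basis set are new here. It gives a 4.4 kcal/mol barrier in electronic energy above the separated molecules at PBE0-D3(BJ)/def2-TZVP//B3LYP-D3(BJ)/def2-SVP in the gas phase. Next to that stands a reaction energy of -60.1 kcal/mol in electronic energy between the separate, relaxed molecules of the two sides at PBE0-D3(BJ)/def2-TZVP//B3LYP-D3(BJ)/def2-SVP in the gas phase. With B3LYP-D3(BJ)/def2-SVP as the reference, PBE0-D3(BJ)/def2-TZVP//B3LYP-D3(BJ)/def2-SVP gives a barrier, counted from the separated molecules, that is 2.3 kcal/mol higher, in electronic energy in the gas phase.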